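`N[C:6]1(O)[C:8](=O)[O:9][CH2:4]1`

C6 carries an amino group and a hydroxyl group, and it is bonded to the carbonyl carbon C8 and to the methylene carbon C4. Drawn out, the step is `N[C:6]1(O)[C:8](=O)[O:9][CH2:4]1>>N[C:6](O)=[CH2:4].O=[C:8]=[O:9]`. A carbon-carbon bond breaks, a carbon-oxygen bond breaks, a carbon-carbon single bond becomes a double bond and a carbon-oxygen single bond becomes a double bond: this pattern the step shares with the other members of its class, steps that start from one molecule, all from two public data sets, all recomputed at one level. In the steps of one class the same bonds change and the same ones share an atom; the members have at most 9 non-hydrogen atoms.

The reactant is a lactone with a four-membered ring, made up of C6, C8, O9 and C4. C8 is the lactone carbonyl carbon: it holds one oxygen outside the ring by a double bond and the ring oxygen O9 by a single bond. O9 links C8 to C4, and C4 bears two hydrogens. The step starts from this one molecule and gives two. C6-C8 breaks. C4-O9 breaks. These two ring bonds share no atom. The other two ring bonds change order: C6-C4 rises to a double bond, and C8-O9 rises to a double bond. One product is carbon dioxide, with C8 double-bonded to both of its oxygens. The other is an enol, in which C6 bears the amino and hydroxyl groups and is double-bonded to C4, now a terminal methylene.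

Both barriers count from the minimum at the reactant end of the path, at B3LYP-D3(BJ)/def2-SVP in the gas phase, with geometries and harmonic frequencies of that level; in this class one molecule passes through the saddle point. At absolute zero the vibrations still hold energy, the zero-point energy; its change up to the saddle point corrects the electronic barrier. The electronic barrier of this step, 39.9 kcal/mol, becomes 37.4 kcal/mol with zero-point energy: the correction amounts to -2.5 kcal/mol. Over 90 counted steps of the class: a median correction of -3.1 kcal/mol, -4.0 kcal/mol to -2.4 kcal/mol for four in five; this step's correction lies inside that range. A margin of 0.9 kcal/mol around the electronic barrier less 3.1 kcal/mol took in at least four in five of these steps: keep it for a further step. On this step the rule predicts 36.8 kcal/mol, the calculation finds 37.4 kcal/mol, 0.6 kcal/mol away, inside the margin.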